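`c1ccc(-c2ccccc2[C:2]2=[CH:9][C:1](=[O:10])[C:7](=[O:5])[O:8]2)cc1>>c1ccc(-c2ccccc2[C:2]([CH:9]=[C:1]=[O:10])=[O:8])cc1.[C-:7]#[O+:5]`

`CC(C)c1ccccc1[C:2]1=[CH:9][C:1](=[O:10])[C:7](=[O:5])[O:8]1>>CC(C)c1ccccc1[C:2]([CH:9]=[C:1]=[O:10])=[O:8].[C-:7]#[O+:5]`

One class holds both reactions shown: taken from left to right as drawn, either one is a loss of carbon monoxide from a furan-2,3-dione to an alpha-oxoketene.

A single group differs between the two structures: the benzene ring on C2 bears a phenyl group in the phenyl member and an isopropyl group in the isopropyl member. On the left-hand side of each reaction stands one molecule, a five-membered ring built from O8, C2, C9, C1 and C7, with the carbonyl oxygen O10 on C1 and the carbonyl oxygen O5 on C7. On the right-hand side stand two molecules: an open-chain alpha-oxoketene and carbon monoxide. The same bonds change in both members. O8-C7 and C7-C1 break, which opens the ring and leaves C7 and O5 as the carbon monoxide. O8-C2 rises to a double bond, and C2 is a ketone carbon on the right-hand side. C9-C2 drops to a single bond. C1-C9 rises to a double bond, and C1 is the ketene carbon, double-bonded to both C9 and O10. C7-O5, a double bond on the left-hand side, is a triple bond on the right-hand side. On both sides of both reactions the changed group stands on the benzene ring, on the carbon ortho to the one that carries C2: further off, neither on an atom whose bonds change nor next to one.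

What is compared throughout is the reaction energy at B3LYP-D3(BJ)/def2-SVP in the gas phase; reaction energies are ranked with their signs, the more negative being the lower, and not ranked at 1.0 kcal/mol or less apart; either member's reaction energy is a difference between the separate, relaxed molecules of the two sides: right-hand side less left-hand side; neither kind of energy has structures of its own: structures and harmonic frequencies are those of B3LYP-D3(BJ)/def2-SVP; in the free energies the temperature is 298.15 K and each molecule is an ideal gas at 1 atm; where one molecule becomes two, vibration is traded for the free motion of a further molecule, and the entropy so gained puts the reaction energy in free energy below the electronic one.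

For the reaction energy in electronic energy the calculation returns 22.2 kcal/mol for the phenyl member and 21.4 kcal/mol for the isopropyl member, 0.8 kcal/mol from each other: no lower member is named.

In free energy the phenyl member shows a reaction energy of 6.8 kcal/mol, the isopropyl member one of 5.5 kcal/mol, so that the isopropyl member lies 1.3 kcal/mol lower.

On paper, the isopropyl member's reaction forwards and the phenyl member's backwards add up to an exchange, whose energy is the isopropyl member's reaction energy less the phenyl member's.

From electronic energy to free energy, -15.4 kcal/mol is the shift of the phenyl member's reaction energy and -15.9 kcal/mol that of the isopropyl member's; the difference was -0.8 kcal/mol and becomes -1.3 kcal/mol: a change of 0.5 kcal/mol.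

The count for this class covers 341 pairs built from 235 reactions: this change of the kind of energy shifts a reaction energy by 15.7 kcal/mol and the difference within a pair by 0.3 kcal/mol, median sizes; in eight pairs out of ten the difference changes by at most 0.6 kcal/mol; a lower member is named in electronic energy in 196 pairs; in free energy that member stays lower in 188, gives way in none, and the call is too close in 8; this pair was itself counted.

Looking ahead to the next pair of this class, the difference in free energy can be put equal to the one in electronic energy, a rule that is off by 0.6 kcal/mol or less eight times out of ten; the ranking is kept in 188 of 196 ranked pairs; for a single reaction energy the median shift is 15.7 kcal/mol, two times the difference's 0.3 kcal/mol or more; the accuracy of the harmonic treatment is not what these counts test.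

Held against that rule, this pair's difference changes by 0.5 kcal/mol, within the rule's 0.6 kcal/mol; the call is too close in electronic energy; in free energy the lower reaction energy belongs to the isopropyl member.

How often such an estimate holds was counted on some computed cases of the class; for further cases it may hold less often.

On the same geometries the more reliable ωB97M-V/def2-TZVP gives electronic reaction energies of +14.1 kcal/mol for the phenyl member and +13.6 kcal/mol for the isopropyl member. In free energy that makes -2.3 kcal/mol for the isopropyl member, which is downhill, not uphill.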